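The bonds to make and break come first, and the step as drawn shows them: `COC(=O)c1ccc(-c2cn[c:3]([N:2]=[N+:9]=[N-:6])[n:7]c2)cc1>>COC(=O)c1ccc(-c2cn[c:3]3[n:2][n:9][n:6][n:7]3c2)cc1`. One bond has to be made, N7-N6, and it closes a ring. For the other changes one convention is needed: bond orders are Wiberg bond orders in the IAO basis. Further bonds change in this computed order, among them C3-N2 upward and N9-N6 downward; in the product's Kekulé form N9-N6 is still written double, while C3-N2 becomes double and N2-N9 and C3-N7 end as single bonds. No bond breaks outright in this step.

Now read the reactant from one end to the other. A methyl ester sits on a benzene ring, and para to the ester that ring carries a pyrimidine ring. C3 is the pyrimidine carbon between the two ring nitrogens, one of which is N7, and C3 bears the azide group. The azide chain runs N2, N9, N6, with N2 on C3 and N6 at the free end. As drawn, N9 carries a formal plus charge and N6 a formal minus charge. The chain end N6 and the ring atom N7 are linked through N9, N2 and C3, so one new bond between them closes a ring. The product has a new five-membered ring of four nitrogens and one carbon, and this ring is fused to the six-membered ring. The ester group and the benzene ring are drawn the same on both sides.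

As drawn, from left to right, this step is an azide-tetrazole ring closure.

That leaves several things open. How high is the climb to the top of the path? Where does that top lie in the stretch in which the bonds change? Does the path have one stage or several? And how does the product end stand against the reactant end?

The level is B3LYP-D3(BJ)/def2-SVP in the gas phase and the energies are given in electronic energy, unless something else is named; a barrier is counted from the minimum at the reactant end of the path.

The distance to follow along the path is the one between the chain end and the ring nitrogen, N7-N6. 26% into the stretch of the path in which the bonds change, the electronic energy at B3LYP-D3(BJ)/def2-SVP in the gas phase stands at 22.8 kcal/mol above the minimum at the reactant end of the path; N7-N6 is 2.16 Å long (bond order 0.24).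

Next comes the top of the path, and the question of where it lies. The transition state comes at 49% of the stretch of the path in which the bonds change. Judged by how far the bond changes have come, the transition state is early. The climb to that top comes out as a barrier of 25.0 kcal/mol in electronic energy above the minimum at the reactant end of the path at B3LYP-D3(BJ)/def2-SVP in the gas phase. Beside it stands a barrier of 24.1 kcal/mol in electronic energy above the minimum at the reactant end of the path at ωB97M-V/def2-TZVP//B3LYP-D3(BJ)/def2-SVP in the gas phase. As for the shape of the whole profile, the path has a single stage.

Now stay with the new bond of the ring. N7-N6 reaches half of its change at 59% of the stretch of the path in which the bonds change. Past the top of the path, the things to read are again the distance across the new ring bond and the energy at that spot. 77% into the stretch of the path in which the bonds change, the electronic energy at B3LYP-D3(BJ)/def2-SVP in the gas phase stands at 20.1 kcal/mol above the minimum at the reactant end of the path; N7-N6 is 1.64 Å long (bond order 0.85).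

At 77% of that stretch the path is not yet at its end: the energy there lies 13.6 kcal/mol above the minimum at the product end of the path. For the whole step, the calculation finds a reaction energy of 6.5 kcal/mol in electronic energy between the minima at the two ends of the path at B3LYP-D3(BJ)/def2-SVP in the gas phase.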